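A: Here is the structure. `[n:8]1[c:3](-[c:9]2[cH:2]ccc3[c:6]2[cH:4]ccc3)[n:7](c(=S)[nH]1)/[N:1]=C/c1c(cccc1)C(O)=O`

B: Start at the carboxylic acid on the benzene ring. The neighbouring ring carbon carries the imine arm, whose nitrogen N1 is bonded to N7 of the triazole ring. That ring carries the thione, and its carbon C3 is bonded to C9 of the naphthalene.

A: The moving part is C3-C9, then. What does it do?

B: The step is the passage of two linked aromatic rings through one plane.

A: What sits around that bond?

B: Around C3-C9, C6 belongs to a fused ring, C2 bears a hydrogen, N7 bears a nitrogen substituent and N8 is bare.

A: Where do the numbers come from?

B: The source of coordinates and energies is a neural network potential named OrbMol v2.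

A: Give me the blind forecast first.

B: The forecaster read the flat form as the kinder alignment, with bare N8 meeting the stiff peri hydrogen H4 in a tight but partly attractive contact, and the bulky substituent on N7 meeting the more yielding ortho hydrogen H2. It took the N1 to H2 clash as the main cost, with some loss from compressing N8 against H4, and it counted on the wide exterior angles of the triazole ring to ease both contacts. At the transition state it pictured the bonds at C3 and C9 splaying in plane, N1 bending out of the triazole plane and the naphthalene buckling a little. It reasoned that the imine arm kept its carbon and benzoic acid pointing toward the thione side, away from the naphthalene, adding little direct strain. Conjugation gained in the flat form, it judged, repaid only a small part of the cost. At the start it pictured the rings well twisted but short of perpendicular, and it committed to a moderate barrier.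

A: Now the calculation. Which way does the path pass?

B: At the saddle point N7 faces C2 and N8 faces C6. The dihedral angle N7-C3-C9-C6 is 176° at the saddle point. The twist about C3-C9 moves from about 50° through 2° in the transition structure to about 55°.

A: And the forecast on the start?

B: On the twist at the start the forecaster said 70°, which is about 20° too wide.

A: Which contacts tighten on the way through?

B: Where N7 passes C2, N1···H2 closes to 2.08 Å at the saddle point. Where N8 passes C6, the nearest approach is N8···H4 at 2.11 Å. The angle N7-C3-C9 runs from 123° through 127° at the transition state to 124°.

A: And the moving bond itself?

B: C3-C9 comes to 1.48 Å at the transition state, against 1.47 Å in the form it leaves and 1.47 Å in the form it reaches.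

A: What does the passage cost?

B: The measure is gas-phase electronic energy, from the first minimum. The path makes a climb of 4.2 kcal/mol to the saddle point. The path started from a single starting conformer. The guess for the barrier, 12.0 kcal/mol, turned out 7.8 kcal/mol too high.

A: How firm is the energy scale?

B: The potential imitates ωB97M-V in def2-TZVPD.

A: And the ends of the path?

B: The end minus the start comes to 0.4 kcal/mol, and the two count as level.

A: What about the other passage?

B: The passage with N7 facing C6 was not computed.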